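`CC[N:4](C)[O:8][CH:2](C)C`

Let us take today's case from the bonds. C2-N4 forms and C2-O8 breaks, and these are the only two entries on the list. Here is the whole change with its labels: `CC[N:4](C)[O:8][CH:2](C)C>>CC[N+:4](C)([O-:8])[CH:2](C)C`.

Look at the starting molecule, `CC[N:4](C)[O:8][CH:2](C)C`. N4 carries an ethyl group, a methyl group and O8. O8 in turn carries C2, the central carbon of an isopropyl group. Now look at the product, `CC[N+:4](C)([O-:8])[CH:2](C)C`. What is different? C2 sits on N4, so the nitrogen has four partners and a formal positive charge. O8 keeps N4 as its one partner and bears a formal negative charge. The link between N4 and O8 is drawn single on both sides. The isopropyl carbon moves from one atom to its direct neighbour.

That leaves you with questions that the drawings cannot settle. How high is the barrier? Where on the path does the transition state lie? And does the path show one stage of bond change or several?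

Two conventions, then we walk. For everything that concerns how far a bond has come, the bond orders are of Wiberg's kind, in the IAO basis and the charges are IAO charges. For the heights along the way, energies are given in electronic energy at B3LYP-D3(BJ)/def2-SVP in the gas phase, unless something else is named, and a barrier is counted from the minimum at the reactant end of the path.

Start at the reactant end and keep your eye on C2 and its distances to N4 and to O8. How do the three atoms stand there, and what is the energy? The computed path shows that at 4% of the stretch of the path in which the bonds change the electronic energy at B3LYP-D3(BJ)/def2-SVP in the gas phase is 40.1 kcal/mol above the minimum at the reactant end of the path, with C2-N4 at 2.10 Å (bond order 0.03), C2-O8 at 1.67 Å (0.85).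

Next, move on toward the product end and ask the same of the same two contacts. Read the two lengths and the two bond orders side by side with those you have just seen. In the calculation, at 77% of that stretch the energy is 71.1 kcal/mol, with C2-N4 at 1.85 Å (bond order 0.58), C2-O8 at 2.02 Å (0.19).

Somewhere on this walk lies the top. Where? On the computed path the transition state comes at 64% of the stretch of the path in which the bonds change. How is that position to be called? Here judged by how far the bond changes have come, the transition state is central.

You may like a marker for each bond by itself. For the bond to oxygen, C2-O8 is half changed at 53% of the stretch of the path in which the bonds change. For the bond to nitrogen, C2-N4 is half changed at 66% of that stretch.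

And the shape of the whole event? The answer is short: along the path the bonds change in one stage.

Now the question you have been waiting for, the height of the top. The saddle point stands for a 73.2 kcal/mol barrier in electronic energy above the minimum at the reactant end of the path at B3LYP-D3(BJ)/def2-SVP in the gas phase. What does a second method say on the same geometries? It yields a 72.2 kcal/mol barrier in electronic energy above the minimum at the reactant end of the path at ωB97M-V/def2-TZVP//B3LYP-D3(BJ)/def2-SVP in the gas phase.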